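`C[C:4]#[N+:2][S-:6].FC(F)(F)[C:8]#[CH:3]>>C[c:4]1[n:2][s:6][cH:3][c:8]1C(F)(F)F`

`C[C:4]#[N+:2][S-:6].CC(=O)c1ccc([C:8]#[CH:3])cc1>>CC(=O)c1ccc(-[c:8]2[c:4](C)[n:2][s:6][cH:3]2)cc1`

Each of the two reactions drawn here, read from left to right, is a 1,3-dipolar cycloaddition of a nitrile sulfide to an alkyne.

Single change between the two: the group on C8. In the trifluoromethyl member C8 carries a trifluoromethyl group. In the 4-acetylphenyl member it carries a benzene ring, bonded through one ring carbon, with an acetyl group on the ring carbon opposite. Nothing else differs in the drawings.

Note on position: C8 is one end of the alkyne and gains a bond, so the varied group sits directly on a reacting atom. The acetyl group of the 4-acetylphenyl member lies further off, across the benzene ring.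

The partner common to both is a nitrile sulfide: a chain C4, N2, S6, with a methyl group on C4, a formal plus on N2 and a formal minus on S6. The other partner is a terminal alkyne, C8 triple-bonded to C3, with a hydrogen on C3.

Two bonds form in each reaction: C4-C8 and S6-C3. No bond breaks outright; C4-N2 and C8-C3, triple bonds in the reactants, end up as ring bonds.

Each product is an isothiazole, a five-membered ring of one sulfur, one nitrogen and three carbons. The ring runs S6, N2, C4, C8, C3 and back to S6. C4 keeps its methyl group, C3 keeps its hydrogen, and C8 keeps the varied group.

A barrier means, for both members, the height above the separated molecules; no structure is optimised anew for either level: the geometries are those of B3LYP-D3(BJ)/def2-SVP; which barrier is the lower is said only for gaps over 1.0 kcal/mol; the numbers compared are electronic energies in the gas phase.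

At M06-2X/def2-TZVP, the trifluoromethyl member has a barrier of 6.9 kcal/mol and the 4-acetylphenyl member one of 11.0 kcal/mol: the two lie 4.1 kcal/mol apart, and the trifluoromethyl member has the lower barrier.

At ωB97M-V/def2-TZVP the barrier is 5.8 kcal/mol for the trifluoromethyl member and 9.6 kcal/mol for the 4-acetylphenyl member: the two lie 3.8 kcal/mol apart, and the trifluoromethyl member has the lower barrier.

From M06-2X/def2-TZVP to ωB97M-V/def2-TZVP the trifluoromethyl member's barrier moves by -1.1 kcal/mol and the 4-acetylphenyl member's by -1.4 kcal/mol: the gap (the 4-acetylphenyl member's barrier less the trifluoromethyl member's) goes from +4.1 kcal/mol to +3.8 kcal/mol and so moves by 0.3 kcal/mol.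

Over 363 counted pairs, made of 281 reactions of this class, a barrier's move has a median size of 1.9 kcal/mol, a gap's move one of 0.1 kcal/mol, and eight of ten gaps move by no more than 0.4 kcal/mol; the order that is called at M06-2X/def2-TZVP, in 131 pairs, stands at ωB97M-V/def2-TZVP in 108, is turned round in none and is too close to call in 23; this pair is among those counted.

Should a further pair of this class come up, the estimate of the gap at ωB97M-V/def2-TZVP is the gap at M06-2X/def2-TZVP, to within 0.4 kcal/mol in eight cases of ten; a single barrier is another matter: its median move, 1.9 kcal/mol, is at least twice the gap's, 0.1 kcal/mol; these numbers are on the change of level alone, not on how true either level is.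

This pair's gap moves by 0.3 kcal/mol, within the allowance of 0.4 kcal/mol; and the order stands: the lower barrier is the trifluoromethyl member's at M06-2X/def2-TZVP and at ωB97M-V/def2-TZVP.

How often such an estimate holds was counted on some computed cases of the class; for further cases it may hold less often.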